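How far apart do two calculations on one set of geometries place the barrier of the step `N[C:9](N)=[C:3](N)N.C[O:7][CH2:2]C>>C[O:7][C:3](N)(N)[C:9](N)(N)[CH2:2]C`, and what does that gap say for a next step of the same kind? Two amino groups sit on each of C3 and C9, the carbons of the double bond in tetraaminoethene, and neither carbon bears a hydrogen. In the partner, ethyl methyl ether, O7 stands between a methyl group and the methylene carbon C2, and C2 bears a methyl group and two hydrogens. The bonds that change in this step: a carbon-carbon bond forms, a carbon-oxygen bond forms, a carbon-oxygen bond breaks and a carbon-carbon double bond becomes a single bond; the members of its class, steps that start from two molecules, drawn from a public data set and recomputed here, share this pattern. Of a structure only the changing bonds, and which of them have an atom in common, decide on membership; 10 non-hydrogen atoms is the largest member's size. The four changing bonds make a closed chain through C2, O7, C3 and C9: each of these atoms stands in two of them. The carbon-oxygen bond C2-O7 breaks, which parts the ether into an ethyl fragment on C2 and a methoxy fragment on O7. C2-C9 forms as a new bond, joining the ethyl fragment to one end of the alkene. O7-C3 forms as a new bond, joining the methoxy fragment to the other end. C3-C9 drops to a single bond. At the saddle point the reacting atoms C2, O7, C3 and C9 form a ring of four atoms. Two molecules enter the step and one leaves it: in the product C3 bears a methoxy group and C9 an ethyl group, each of the two carbons now having four non-hydrogen neighbours. Electronic energies in the gas phase, barriers from the separated molecules; both levels on geometries from B3LYP-D3(BJ)/def2-SVP. -4.1 kcal/mol: by so much this step's barrier moves from M06-2X/def2-TZVP, 91.9 kcal/mol, to ωB97M-V/def2-TZVP, 87.8 kcal/mol. Eight of ten of the 179 steps of its class computed alike show a move between -4.1 kcal/mol and -1.7 kcal/mol, with a median of -2.8 kcal/mol: this step lies at the lower edge of that span. For a next step computed alike expect the barrier at ωB97M-V/def2-TZVP within 1.3 kcal/mol of its barrier at M06-2X/def2-TZVP plus the class's median: of the steps counted, eight of ten or more bear that out. Left as it stands, this step's 91.9 kcal/mol at M06-2X/def2-TZVP lies 4.1 kcal/mol from its barrier at ωB97M-V/def2-TZVP; once the median is added the distance is 1.3 kcal/mol (the sum: 89.1 kcal/mol): within the allowance. The 179 steps counted include this step.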